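Here is the step as drawn: `C[C:1](=[O:8])[O:9][C@H:4]1C(Oc2c([C@@H:5]1N/C(NC#N)=N\CC)cc(C#N)cc2)(C)C>>N#Cc1cc2c(cc1)OC([CH:4]=[C:5]2N/C(NC#N)=N\CC)(C)C.[C:1]([OH:8])(=[O:9])C`. The forecaster thought at once of the carbonyl oxygen O8 reaching across to H5 with no added base. This is a loss of acetic acid from an acetate.

I read the drawn bonds next. C4-O9 breaks. C5-H5 breaks. O8-H5 forms. C5-C4 becomes a double bond. In the acetate unit, C1-O8 turns into a single bond and O9-C1 becomes double. I fix that list before going on.

Now I retrace the forecaster's reasoning. It reasoned that the C4-O9 bond would stretch ahead of the other changes. It pictured an ion-pair-like acetate and some positive charge on C4. The forecaster thought a secondary centre would help. It judged the neighbouring quaternary carbon with its electronegative ring oxygen to be a drawback for that charge. It also thought C4 would lack aryl stabilisation. The forecaster argued that a benzylic H5 next to nitrogen would be relatively acidic and easily removed. The cyano group on the aryl ring should add to that acidity. The new double bond should give some relief through conjugation with the ring and the nitrogen lone pair. The forecaster weighed these points to fix a figure for the barrier.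

Then came the transferring hydrogen. The forecaster reasoned that a strongly basic acetate and an acidic C5 hydrogen would put the transfer somewhat past its midpoint. It guessed a length for each of C5-H5 and O8-H5 from that picture.

I turn to the calculation. Energies and geometries stem from the neural network potential OrbMol v2. The potential aims to copy ωB97M-V in def2-TZVPD. Every electronic energy includes a correction from a small network taught on similar steps at the potential's target DFT level. The measure is gas-phase electronic energy, from the minimum on the reactant side.

How high is the climb? The calculation gives a 45.7 kcal/mol barrier. The blind forecast of 46.0 kcal/mol for the barrier lies 0.3 kcal/mol over the calculated value. One initial conformer lies behind the barrier.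

And the overall energy? Next comes a reaction energy of -1.1 kcal/mol, from start to end of the path, with the products still together as one complex.

Now the geometry, bond by bond. I begin with the breaking carbon-oxygen bond. The reactant has C4-O9 of length 1.44 Å in the path's first minimum. The saddle point has C4-O9 of length 1.86 Å at the saddle.

I want bond orders too. The bond orders are Wiberg values, by GFN2-xTB. The ring carbons show C4-O9 with a bond order of 0.43 at the transition state and C5-C4 with a bond order of 1.27. The acetate unit shows C1-O8 with a bond order of 1.40 and O9-C1 with a bond order of 1.45. H5 carries C5-H5 with a bond order of 0.32 and O8-H5 with a bond order of 0.48. By these bond orders C5-H5 is further broken than C4-O9, so on this measure the guess that C4-O9 would lead does not hold.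

I take the lengths around H5 now, one bond at a time. The reactant has a C5-H5 distance of 1.09 Å at the reactant end. The saddle point has C5-H5 at 1.44 Å. The forecast of 1.34 Å for C5-H5 is 0.10 Å shorter than the calculated value.

One bond remains. The product has an O8-H5 length of 0.97 Å at the path's product end. The saddle point has O8-H5 at 1.18 Å. The forecast of 1.27 Å for O8-H5 is 0.09 Å longer than the calculated value. Electronic energies include no zero-point energy, and a hydrogen moves in this step.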